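Look at the two reactants as drawn, `O=[CH:2][CH2:5][CH2:4][OH:8]` and `N[O:8][CH2:4][CH2:5][CH:2]=O`. Each has an aldehyde carbon C2, two methylene carbons C5 and C4, and an oxygen O8 on C4. What is changed? Only the group on O8: a hydrogen atom in one member, an amino group in the other. O8 is itself a reacting atom, and the varied group sits directly on it. Written out for the hydrogen member, the step is `O=[CH:2][CH2:5][CH2:4][OH:8]>>[CH2:4]=[CH2:5].O=[CH:2][OH:8]`. Between reactant and product C2-O8 forms, C5-C2 breaks and C4-O8 breaks, while C4-C5 rises to a double bond. At the transition state the reacting atoms form a ring of four atoms.

What would you say from the structures alone? The forecaster reasoned that a nitrogen lone pair beside the oxygen lone pairs would make O8 more willing to donate into C2. It reasoned that the same feature would weaken C4-O8. The forecaster thought that the hydroxyl proton of the hydrogen member could interact with the carbonyl oxygen in the reactant and that this would stabilise the reactant. The forecaster argued that the amine hydrogens would do this less tightly. It thought that an inductive pull of the amino group would partly offset the gain. The amino member was expected to have the lower barrier, by a small gap.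

Now you need energies, and a convention for them: barriers are counted from the reactant as the data set optimised it on its own; unless something else is named they are given in electronic energy, in the gas phase, at B3LYP-D3/TZVP. The energies are the RGD1 data set's own, at B3LYP-D3/TZVP; the set assigned each saddle point to its reaction with a trained classifier and reports no path followed from any of them at a DFT level; bond orders and charges are ours, at B3LYP-D3(BJ)/def2-SVP on the data set's geometries. On which member comes out below: the blind forecast that the amino member would have the lower barrier holds: the barrier in electronic energy at B3LYP-D3/TZVP in the gas phase (above the reactant as the data set optimised it on its own) for the amino member, 53.6 kcal/mol, is lower than that for the hydrogen member, 61.2 kcal/mol. From one member to the other, the barrier in electronic energy at B3LYP-D3/TZVP in the gas phase (above the reactant as the data set optimised it on its own) of the amino member lies 7.6 kcal/mol below that of the hydrogen member. The blind forecast of 2.0 kcal/mol for the gap by which the amino member would lie below the other, both barriers taken in electronic energy at B3LYP-D3/TZVP in the gas phase (above the reactant as the data set optimised it on its own), came out 5.6 kcal/mol too small.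

Turn to the two saddle points, with one remark on the yardstick: bond orders are Wiberg bond orders in the IAO basis, at B3LYP-D3(BJ)/def2-SVP on the data set's geometries. The changed group stands on O8. The bonds to ask about next are those of O8, and here C4-O8 and C2-O8 are about equally far along at the transition state of the hydrogen member. How do the two members compare on these bonds? The calculation finds that the two members are about the same in the mean share of their change in bond order that the three forming and breaking bonds have made, the share of its change in bond order that C2-O8 has made, the share of its change in bond order that C4-O8 has made and the synchronicity, all at the transition state. That leaves the carbon-carbon bond of the ring: C5-C2 stands at 46% of its change in bond order at the transition state of the hydrogen member, and C5-C2 stands at 51% of its change in bond order at the transition state of the amino member. Where does each saddle point sit between its two sides? In the computed bond orders the transition state is central in both members. And what of the product sides, ethylene with `O=CO` or with `NOC=O`? For these, the reaction energy in electronic energy at B3LYP-D3/TZVP in the gas phase (between the molecules of the two sides, each as the data set optimised it on its own) for the hydrogen member, 10.0 kcal/mol, is higher than that for the amino member, 6.0 kcal/mol.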